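Both paths begin from the same two molecules, `Brc1ccc([C:4]#[CH:1])cc1` and `C[S:7][OH:8]`. Both also make and break the same kinds of bond. O8-H8 breaks, S7 forms a new bond to carbon, and H8 forms a new bond to carbon, all in the same step. In each product, the triple bond between C1 and C4 is drawn as a double bond, and O8 remains on S7, with the single bond between them now drawn as a double bond. What is open is only which carbon receives which atom, and a sceptic wants that settled in the drawing before anything else is asked.

One path is drawn as `Brc1ccc([C:4]#[CH:1])cc1.C[S:7][OH:8]>>C[S@@:7]([C:4](c1ccc(Br)cc1)=[CH2:1])=[O:8]`. Here S7 goes to C4, the carbon that carries the bromine-bearing ring, and H8 goes to the terminal carbon C1, giving `C=C(c1ccc(Br)cc1)[S@](C)=O`. The other path is drawn as `Brc1ccc([C:4]#[CH:1])cc1.C[S:7][OH:8]>>C[S@@:7](/[CH:1]=[CH:4]/c1ccc(Br)cc1)=[O:8]`. Here the two atoms change places: S7 goes to C1 and H8 goes to C4, giving `C[S@](=O)/C=C/c1ccc(Br)cc1`.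

Three things have to be known. How far have the new bonds come at each transition state? How high is each barrier? And what, if anything, separates the two transition states?

The word "far" needs a measure, and here bond orders are Wiberg bond orders in the IAO basis, at B3LYP-D3(BJ)/def2-SVP. Take the path that puts S7 on C4. C4-S7 stands at 43% of its change in bond order at the transition state of the sulfur at more substituted carbon path, and C1-H8 stands at 38% of its change in bond order. Now take the path that puts S7 on C1. C1-S7 stands at 47% of its change in bond order at the transition state of the sulfur at less substituted carbon path, and C4-H8 stands at 34% of its change in bond order.

Those shares say nothing about height, and height needs a convention of its own: energies are given in electronic energy at ωB97M-V/def2-TZVP//B3LYP-D3(BJ)/def2-SVP in the gas phase and a barrier is counted from the separated molecules, unless something else is named. With that settled, what do the two barriers come to? In the calculation, from the sulfur at more substituted carbon path to the sulfur at less substituted carbon path the barrier in electronic energy above the separated molecules at ωB97M-V/def2-TZVP//B3LYP-D3(BJ)/def2-SVP in the gas phase goes up by 2.2 kcal/mol, from 12.5 kcal/mol to 14.7 kcal/mol. Which path does that gap speak for? The sulfur at more substituted carbon path is favoured over the sulfur at less substituted carbon path, of the paths computed.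

Can the gap be read from the two products? The reaction energy in electronic energy between the separate, relaxed molecules of the two sides at ωB97M-V/def2-TZVP//B3LYP-D3(BJ)/def2-SVP in the gas phase on the sulfur at more substituted carbon path, -31.3 kcal/mol, and that on the sulfur at less substituted carbon path, -31.1 kcal/mol, are about the same.

The transition states themselves come next. Where on the path does each one stand? The transition state is early in both paths. Do they differ in overall progress, or in how much of the old bond to oxygen has gone? The two paths are about the same in the mean share of their change in bond order that the three forming and breaking bonds have made and the share of its change in bond order that O8-H8 has made, all at the transition state.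

That leaves the way the changes are shared out among the bonds. Are they evenly spread on each path? The computed structures give this answer: the synchronicity at the transition state of the sulfur at less substituted carbon path, 0.89, is smaller than that at the transition state of the sulfur at more substituted carbon path, 0.96.

What of the hydrogen in transit, on its way from oxygen to carbon? On the path to C1-H8, O8-H8 and C1-H8 are about equally far along at the transition state of the sulfur at more substituted carbon path. On the path to C4-H8, the calculation has the same question answered this way: at the transition state of the sulfur at less substituted carbon path, O8-H8 and C4-H8 are about equally far along.

One check remains for a doubter. Does the comparison of barriers stand at the level used for the geometries? The barrier in electronic energy above the separated molecules at B3LYP-D3(BJ)/def2-SVP in the gas phase on the sulfur at less substituted carbon path, 9.2 kcal/mol, is higher than that on the sulfur at more substituted carbon path, 6.3 kcal/mol.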